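`C[N+:2]([B-:5](F)(F)[CH2:8][C:9](c1cccc(Cl)c1)=[CH2:3])=[CH2:1]`

We begin with the ring of six reacting atoms at the saddle point: C1, N2, B5, C8, C9 and C3. On the board we write the step as drawn: `C[N+:2]([B-:5](F)(F)[CH2:8][C:9](c1cccc(Cl)c1)=[CH2:3])=[CH2:1]>>C[N:2]([B:5](F)F)[CH2:1][CH2:3][C:9](c1cccc(Cl)c1)=[CH2:8]`. As drawn, from left to right, this step is a transfer of the allyl group from boron to the imine carbon within the adduct of an allylborane with an imine, over a ring of six, giving an aminoborane.

Let us read the left side slowly. B5 carries two fluorines and a formal negative charge. N2 carries a methyl group and a formal positive charge, and it is double-bonded to C1. C8 is the methylene carbon on boron. It joins C9, which bears the chlorophenyl ring and a double bond to C3. Now the right side. C3-C1 forms and C8-B5 breaks. In the same step, C9-C8 rises to a double bond, while C3-C9 and N2-C1 each drop to a single bond.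

The saddle point and the minima on both sides are optimised at B3LYP-D3(BJ)/def2-SVP in the gas phase, and the ring at the saddle point is a chair. Every other level we write down today is a single point on those same structures. So we have three questions for the board. How high is the barrier at the level of the geometry? What does each other level give? And how far does each value lie from the first one?

Unless the sentence names something else, read every energy as electronic energy at B3LYP-D3(BJ)/def2-SVP in the gas phase and every barrier as measured from the reactant at its lowest located minimum. For the step as we have drawn it, the calculation finds a barrier that comes to 3.9 kcal/mol above the reactant at its lowest located minimum, in electronic energy at B3LYP-D3(BJ)/def2-SVP in the gas phase. The next line on our board carries a barrier that comes to 2.8 kcal/mol above the reactant at its lowest located minimum, in electronic energy at B3LYP/6-31G(d)//B3LYP-D3(BJ)/def2-SVP in the gas phase. We then write a barrier that comes to 2.3 kcal/mol above the reactant at its lowest located minimum, in electronic energy at PBE0-D3(BJ)/def2-SVP//B3LYP-D3(BJ)/def2-SVP in the gas phase. Beneath it, with the other basis set, stands a barrier that comes to 3.2 kcal/mol above the reactant at its lowest located minimum, in electronic energy at PBE0-D3(BJ)/def2-TZVP//B3LYP-D3(BJ)/def2-SVP in the gas phase. Two lines remain. One holds a barrier that comes to 7.8 kcal/mol above the reactant at its lowest located minimum, in electronic energy at M06-2X/6-311+G(d,p)//B3LYP-D3(BJ)/def2-SVP in the gas phase. The other holds a barrier that comes to 8.4 kcal/mol above the reactant at its lowest located minimum, in electronic energy at ωB97X-D/6-311+G(d,p)//B3LYP-D3(BJ)/def2-SVP in the gas phase.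

Now the reaction energies, line by line in the same order. At the head of the list stands a -24.3 kcal/mol reaction energy between the reactant and the product, each at its lowest located minimum, in electronic energy at B3LYP-D3(BJ)/def2-SVP in the gas phase. The next line carries a -24.0 kcal/mol reaction energy between the reactant and the product, each at its lowest located minimum, in electronic energy at B3LYP/6-31G(d)//B3LYP-D3(BJ)/def2-SVP in the gas phase. Then we write a -25.4 kcal/mol reaction energy between the reactant and the product, each at its lowest located minimum, in electronic energy at PBE0-D3(BJ)/def2-SVP//B3LYP-D3(BJ)/def2-SVP in the gas phase, and beneath it a -24.7 kcal/mol reaction energy between the reactant and the product, each at its lowest located minimum, in electronic energy at PBE0-D3(BJ)/def2-TZVP//B3LYP-D3(BJ)/def2-SVP in the gas phase. The final two lines carry a -22.8 kcal/mol reaction energy between the reactant and the product, each at its lowest located minimum, in electronic energy at M06-2X/6-311+G(d,p)//B3LYP-D3(BJ)/def2-SVP in the gas phase and a -23.7 kcal/mol reaction energy between the reactant and the product, each at its lowest located minimum, in electronic energy at ωB97X-D/6-311+G(d,p)//B3LYP-D3(BJ)/def2-SVP in the gas phase.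

That leaves our third question, and we return to the barriers, setting each single point beside the level of the geometry. In electronic energy in the gas phase, the change from B3LYP-D3(BJ)/def2-SVP to B3LYP/6-31G(d)//B3LYP-D3(BJ)/def2-SVP lowers the barrier, counted from the reactant at its lowest located minimum, by 1.1 kcal/mol. On the next line, in electronic energy in the gas phase, the change from B3LYP-D3(BJ)/def2-SVP to PBE0-D3(BJ)/def2-SVP//B3LYP-D3(BJ)/def2-SVP lowers the barrier, counted from the reactant at its lowest located minimum, by 1.6 kcal/mol. For the other basis set of that pair, in electronic energy in the gas phase, the change from B3LYP-D3(BJ)/def2-SVP to PBE0-D3(BJ)/def2-TZVP//B3LYP-D3(BJ)/def2-SVP moves the barrier, counted from the reactant at its lowest located minimum, by 0.7 kcal/mol: the two values count as about the same. Then, in electronic energy in the gas phase, the change from B3LYP-D3(BJ)/def2-SVP to M06-2X/6-311+G(d,p)//B3LYP-D3(BJ)/def2-SVP raises the barrier, counted from the reactant at its lowest located minimum, by 3.9 kcal/mol. And on the final line of the board, in electronic energy in the gas phase, the change from B3LYP-D3(BJ)/def2-SVP to ωB97X-D/6-311+G(d,p)//B3LYP-D3(BJ)/def2-SVP raises the barrier, counted from the reactant at its lowest located minimum, by 4.5 kcal/mol.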